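Which bonds must be made and broken in `CCC(=O)[C@H:7]1[C:4](=O)[O:8][C:6]1=C(C)C>>CCC(=O)[CH:7]=[C:6]=C(C)C.O=[C:4]=[O:8]`? The step drawn here, read from left to right, is a loss of carbon dioxide from a 4-alkylidene beta-lactone to an allene. Two bonds break, C7-C4 and O8-C6, and both belong to the four-membered ring of the reactant, `CCC(=O)[C@H:7]1[C:4](=O)[O:8][C:6]1=C(C)C`. What makes up that ring? Going round it, you meet C7, C4, O8 and C6. C7 is a stereocentre, and it bears one hydrogen and a propanoyl group, attached through the ketone carbonyl carbon. C4 is the lactone carbonyl carbon, with a second oxygen doubly bonded outside the ring. O8 is the ring oxygen, singly bonded to C4 and C6. C6 carries an exocyclic double bond to a carbon with two methyl groups. And what is new in the products? C7-C6 rises to a double bond, and C6 now stands between two double bonds in the allene `CCC(=O)[CH:7]=[C:6]=C(C)C`, with C7 as its end that bears the propanoyl group. C4-O8 rises to a double bond, and C4 leaves with two doubly bonded oxygens as carbon dioxide, `O=C=O`. The geometries come from B3LYP-D3(BJ)/def2-SVP; the barriers, electronic energies in the gas phase, count from the reactant at its lowest located minimum. Between B3LYP-D3(BJ)/def2-SVP and ωB97M-V/def2-TZVP this step's barrier moves by +3.6 kcal/mol: from 40.3 kcal/mol to 43.9 kcal/mol. For that change the class's median is +3.9 kcal/mol over 60 steps computed alike; eight of ten lie between +3.3 kcal/mol and +4.5 kcal/mol; this step lies inside that span. To estimate the barrier at ωB97M-V/def2-TZVP of a next step computed alike, take its barrier at B3LYP-D3(BJ)/def2-SVP, add the median of the class and keep 0.6 kcal/mol as allowance; eight of ten or more of the counted steps lay inside. This step's own barriers, 40.3 kcal/mol at B3LYP-D3(BJ)/def2-SVP and 43.9 kcal/mol at ωB97M-V/def2-TZVP, differ by 3.6 kcal/mol; the sum with the median, 44.2 kcal/mol, is 0.3 kcal/mol off, within the allowance. This step belongs to the 60 steps counted.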